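`CC(=O)[N-:1]/[N+:9](C)=[N:4]/C.C1[CH:3]=[CH:7]1>>CC(=O)[N:1]1[N:9](C)[N:4](C)[C@H:3]2C[C@@H:7]12`

`C/[N:4]=[N+:9](\C)[N-:1]C.C1[CH:3]=[CH:7]1>>C[N:4]1[N:9](C)[N:1](C)[C@H:7]2C[C@@H:3]12`

Taken from left to right as drawn, the one reaction is a 1,3-dipolar cycloaddition of an azimine to an alkene and so is the other.

One group on one nitrogen is the single change between the two structures: N1 carries an acetyl group in the acetyl member and a methyl group in the methyl member. On the left-hand side of each reaction stand two separate molecules. One is an open chain of three nitrogens, N1, N9 and N4, with a negative charge drawn on N1, a positive charge on N9 and a double bond between N9 and N4. The other is a three-membered carbon ring with a double bond between C3 and C7. On the right-hand side stands one molecule with no formal charges: a five-membered ring of N1, N9, N4, C3 and C7, fused along C3-C7 to the three-membered ring. The new bonds are N4-C3 and N1-C7. N4-N9 drops to a single bond, and C3-C7 drops to a single bond. The changed group sits directly on N1, an atom with a new bond: on the left-hand side it is on the negatively charged end of the nitrogen chain, and on the right-hand side it is on the ring nitrogen bonded to C7.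

The same structures, those optimised in the gas phase, are used in both media; a difference of 1.0 kcal/mol or less is too close to call; above that, the lower reaction energy is the more negative or less positive one; neither the kind of energy nor the level changes: each number is an electronic reaction energy at B3LYP-D3(BJ)/def2-SVP; a reaction energy is, for both members, the difference between the separate, relaxed molecules of the two sides, left-hand side subtracted from right-hand side.

For the reaction energy in the gas phase the calculation returns -69.8 kcal/mol for the acetyl member and -56.5 kcal/mol for the methyl member: the acetyl member is lower in reaction energy by 13.3 kcal/mol.

Taken in a conductor-like polarizable continuum model of acetonitrile, the reaction energy is -64.6 kcal/mol in the acetyl member's case and -52.5 kcal/mol in the methyl member's; the two differ by 12.1 kcal/mol, with the acetyl member the lower.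

Subtracting the acetyl member's reaction energy from the methyl member's gives the energy of a formal exchange: the methyl member's reaction forwards, the acetyl member's backwards.

The acetyl member's reaction energy shifts by +5.2 kcal/mol between the gas phase and the conductor-like model of acetonitrile; the methyl member's shifts by +4.0 kcal/mol; the difference between the two changes by 1.2 kcal/mol, from +13.3 kcal/mol to +12.1 kcal/mol.

The count for this class covers 289 pairs built from 214 reactions: by size, reaction energies shift by 6.1 kcal/mol in the median and differences change by 1.0 kcal/mol; eight in ten differences change by no more than 1.7 kcal/mol; 224 pairs can be ranked in the gas phase, and in the conductor-like model of acetonitrile the ranking is unchanged in 193, reversed in 1 and lost, as too close, in 30; that count includes this pair.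

In the case of one more pair from this class, estimate the difference in the conductor-like model of acetonitrile by the one in the gas phase; eight times out of ten the two lie within 1.7 kcal/mol; of the 224 ranked pairs the ranking survives in 193; one reaction energy alone shifts by 6.1 kcal/mol in the median, at least double the 1.0 kcal/mol of a difference; whether the continuum model is right in itself, these counts do not say.

Held against that rule, this pair's difference changes by 1.2 kcal/mol, within the rule's 1.7 kcal/mol; and the acetyl member keeps the lower reaction energy from the gas phase to the conductor-like model of acetonitrile.

How often such an estimate holds was counted on some computed cases of the class; for further cases it may hold less often.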